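The forecaster reasoned from `[CH:5]#[CH:9].C[B:6](Br)[Br:7]>>C[B:6](Br)/[CH:5]=[CH:9]\[Br:7]` that boron would be the electrophilic end of the breaking bond and that C5 would be the nucleophilic partner. As drawn, from left to right, this step is a haloboration of an alkyne, boron and the halogen adding to one side over four centres. Partner A is `[CH:5]#[CH:9]`, which bears C5 and C9, and partner B is `C[B:6](Br)[Br:7]`, which bears B6 and Br7. As drawn, two bonds form, C5-B6 and C9-Br7, and B6-Br7 breaks.

What would such a step cost? The forecaster reasoned that the bromine remaining on boron would keep boron strongly Lewis acidic. It argued that the methyl group would dampen this only slightly. Nothing on partner A was thought to impede the approach. Against that, the forecaster expected the four-centre arrangement and a strong boron-bromine bond to oppose the addition. From this balance it judged how high the barrier above the complex should be.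

The forecaster then pictured the saddle point. It expected the carbon-boron bond to be making good progress, with Br7 still closer to boron than to C9. The forecaster reasoned that B6-Br7 would be stretched beyond its normal length. It also expected C9-Br7 to remain long compared with the finished carbon-bromine bond. Weighing the carbon-boron bond against the migrating bromine, the forecaster concluded that the transition state would sit in the middle of the path.

A sceptic takes these claims one at a time, and three things have to be known: the geometry of the saddle point, the progress of each bond, and the height of the climb. Is there a single saddle point joining the two ends? The calculation locates a structure with a single imaginary frequency of 268i cm-1, and along the path the bonds change in one stage.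

Now the distances, starting with the bond to boron. The optimised saddle point has a C5-B6 distance of 1.74 Å at the transition state, and the path ends with a C5-B6 distance of 1.55 Å at the product end of the path.

What of the new bond to bromine? The path ends with a C9-Br7 distance of 1.89 Å, and the optimised saddle point has a C9-Br7 distance of 2.66 Å at the transition state. The forecast of 2.55 Å for C9-Br7 was 0.11 Å too short, which counts as a hit.

And the bond that must break? The path opens with a B6-Br7 distance of 1.93 Å at the reactant end of the path, and the saddle point shows a B6-Br7 distance of 2.11 Å at the transition state. The forecast of 2.30 Å for B6-Br7 was 0.19 Å too long.

Distances alone leave the bonding itself unmeasured, so a second measure is needed. Bond orders are Wiberg bond orders in the IAO basis and charges are IAO charges, at B3LYP-D3(BJ)/def2-SVP. How far has each bond come? The saddle point shows a C5-B6 bond order of 0.60 at the transition state, a C9-Br7 bond order of 0.19 and a B6-Br7 bond order of 0.82. The bond between the two carbons stands beside them with a C5-C9 bond order of 2.29. The bond order of C9-Br7 at the transition state, 0.19, is smaller than that of C5-B6, 0.60. C5-B6 has made 56% of its change in bond order at the transition state. C9-Br7 has made 18% of its change in bond order. B6-Br7 has made 34% of its change in bond order. C5-B6 is further along than C9-Br7 at the transition state, and at the transition state, B6-Br7 is less advanced than C5-B6. Along the path C9-Br7 and B6-Br7 change together. The calculation also yields a synchronicity of 0.72 at the transition state. The three forming and breaking bonds have made 36% of their change in bond order on average at the transition state. The blind forecast that the transition state would be central does not hold: the saddle point is early.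

Which atoms move in the crossing itself? The imaginary mode answers that question bond by bond. C9-Br7 makes up 49% of the stretching of the three forming and breaking bonds in the imaginary mode. C5-B6 makes up 34% of the stretching of the three forming and breaking bonds in the imaginary mode. B6-Br7 makes up 17% of the stretching of the three forming and breaking bonds in the imaginary mode.

Does charge shift on the atoms that meet? For the carbon receiving bromine, the calculation has a charge of -0.19 e on C9 at the reactant end of the path, then a charge of 0.01 e on C9 at the transition state. For the bromine itself, it has a charge of -0.02 e on Br7 at the reactant end of the path, then a charge of -0.16 e on Br7 at the transition state.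

The last question is energy. What follows is electronic energy at ωB97M-V/def2-TZVP on geometries from B3LYP-D3(BJ)/def2-SVP in the gas phase wherever nothing else is named, with each barrier counted from the complex of the two partners. What must each partner pay to take up its shape at the saddle point? The electronic distortion energy of partner A at B3LYP-D3(BJ)/def2-SVP in the gas phase, 10.2 kcal/mol, is smaller than that of partner B, 23.5 kcal/mol. Against this cost stands an electronic interaction energy of -21.6 kcal/mol between the two distorted partners at the transition state at B3LYP-D3(BJ)/def2-SVP in the gas phase. The step as drawn comes to a reaction energy of -18.0 kcal/mol in electronic energy between the minima at the two ends of the path at ωB97M-V/def2-TZVP//B3LYP-D3(BJ)/def2-SVP in the gas phase.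

How high is the pass, and how much does the answer depend on the method? The barrier in electronic energy above the complex of the two partners in the gas phase, always with the saddle point and the minima on both sides as optimised at B3LYP-D3(BJ)/def2-SVP, comes to 15.8 kcal/mol at B3LYP-D3(BJ)/def2-SVP, 17.1 kcal/mol at B3LYP-D3(BJ)/def2-TZVP, 15.8 kcal/mol at M06-2X/6-31G(d), 18.7 kcal/mol at M06-2X/def2-TZVP and 17.6 kcal/mol at ωB97M-V/def2-TZVP. The blind forecast of 17.0 kcal/mol for the barrier in electronic energy above the complex of the two partners at ωB97M-V/def2-TZVP//B3LYP-D3(BJ)/def2-SVP in the gas phase was 0.6 kcal/mol too low, which counts as a hit.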